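In the step `C[n:3]1[n:9][n:4][c:7](C2CCC2)[n:1]1>>C[N-:3][N+:1]#[C:7]C1CCC1.[N:9]#[N:4]`, a methyl group sits on N3 and a cyclobutyl group sits on C7. The drawn reactant has a five-membered ring of four nitrogen atoms and one carbon atom. C7-N4 and N3-N9 break. N9 and N4 are neighbours in the ring and leave as dinitrogen, while N3, N1 and C7 stay joined in a chain that carries the methyl group at one end and the cyclobutyl group at the other.

The step drawn here, read from left to right, is a loss of dinitrogen from a 2,5-disubstituted tetrazole to a nitrile imine.

From the structures one would expect the saddle point to give up the stabilisation of the ring while a strongly polarised dipole forms. The forecaster judged that the methyl group and the cyclobutyl group would do scant work to lower the climb. The release of dinitrogen was expected to be paid for by the lost ring stabilisation and the reactive dipole, which would leave the step uphill in electronic energy.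

How high is the climb? For the numbers that follow, barriers are counted from the reactant at its lowest located minimum; unless something else is named they are given in electronic energy, in the gas phase, at ωB97M-V/def2-TZVP//B3LYP-D3(BJ)/def2-SVP. The calculation finds a barrier in electronic energy above the reactant at its lowest located minimum at ωB97M-V/def2-TZVP//B3LYP-D3(BJ)/def2-SVP in the gas phase that comes to 50.9 kcal/mol. The blind forecast of 46.0 kcal/mol for the barrier in electronic energy above the reactant at its lowest located minimum at ωB97M-V/def2-TZVP//B3LYP-D3(BJ)/def2-SVP in the gas phase was 4.9 kcal/mol too low.

That figure is a bare electronic energy, and the other kinds of energy can be taken in turn. Zero-point energy is the vibrational energy that a molecule keeps even in its lowest vibrational state. With that term included, the saddle point stands at a barrier in electronic energy with zero-point energy above the reactant at its lowest located minimum at ωB97M-V/def2-TZVP//B3LYP-D3(BJ)/def2-SVP in the gas phase that comes to 47.0 kcal/mol. Enthalpy comes next, with a barrier in enthalpy above the reactant at its lowest located minimum at ωB97M-V/def2-TZVP//B3LYP-D3(BJ)/def2-SVP in the gas phase that comes to 47.7 kcal/mol. Free energy brings a barrier in free energy (harmonic, 1 atm) above the reactant at its lowest located minimum at ωB97M-V/def2-TZVP//B3LYP-D3(BJ)/def2-SVP in the gas phase that comes to 46.4 kcal/mol. A separate treatment of the low modes brings a barrier in free energy (low modes after Grimme, 1 atm) above the reactant at its lowest located minimum at ωB97M-V/def2-TZVP//B3LYP-D3(BJ)/def2-SVP in the gas phase that comes to 46.4 kcal/mol. A change of standard state brings a barrier in free energy (harmonic, 1 M) above the reactant at its lowest located minimum at ωB97M-V/def2-TZVP//B3LYP-D3(BJ)/def2-SVP in the gas phase that comes to 46.4 kcal/mol. Both changes at once bring a barrier in free energy (low modes after Grimme, 1 M) above the reactant at its lowest located minimum at ωB97M-V/def2-TZVP//B3LYP-D3(BJ)/def2-SVP in the gas phase that comes to 46.4 kcal/mol.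

The structures now stay fixed while the method changes: the barrier in electronic energy above the reactant at its lowest located minimum in the gas phase, always with the saddle point and the minima on both sides as optimised at B3LYP-D3(BJ)/def2-SVP, comes to 44.1 kcal/mol at B3LYP-D3(BJ)/def2-SVP, 40.4 kcal/mol at B3LYP-D3(BJ)/def2-TZVP, 52.0 kcal/mol at M06-2X/6-31G(d), 50.2 kcal/mol at PBE0-D3(BJ)/def2-TZVP and 50.9 kcal/mol at ωB97M-V/def2-TZVP. In the first comparison, set against B3LYP-D3(BJ)/def2-SVP, B3LYP-D3(BJ)/def2-TZVP//B3LYP-D3(BJ)/def2-SVP lowers the barrier, counted from the reactant at its lowest located minimum, by 3.7 kcal/mol, both in electronic energy in the gas phase. In the second, set against B3LYP-D3(BJ)/def2-SVP, M06-2X/6-31G(d)//B3LYP-D3(BJ)/def2-SVP raises the barrier, counted from the reactant at its lowest located minimum, by 7.9 kcal/mol, both in electronic energy in the gas phase. In the third, set against B3LYP-D3(BJ)/def2-SVP, PBE0-D3(BJ)/def2-TZVP//B3LYP-D3(BJ)/def2-SVP raises the barrier, counted from the reactant at its lowest located minimum, by 6.1 kcal/mol, both in electronic energy in the gas phase.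

Continuum solvent comes last. Going from the gas phase to a conductor-like polarizable continuum model of acetonitrile at B3LYP-D3(BJ)/def2-SVP, in electronic energy, raises the barrier, counted from the reactant at its lowest located minimum, by 2.9 kcal/mol, and going from the gas phase to the SMD (solvation model based on density) continuum model of acetonitrile at B3LYP-D3(BJ)/def2-SVP, in electronic energy, raises the barrier, counted from the reactant at its lowest located minimum, by 3.8 kcal/mol. Going from the gas phase to a conductor-like polarizable continuum model of toluene at B3LYP-D3(BJ)/def2-SVP, in electronic energy, raises the barrier, counted from the reactant at its lowest located minimum, by 1.7 kcal/mol, and going from the gas phase to the SMD (solvation model based on density) continuum model of toluene at B3LYP-D3(BJ)/def2-SVP, in electronic energy, raises the barrier, counted from the reactant at its lowest located minimum, by 2.3 kcal/mol.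

Where the step leads is the remaining question. The path carries a 24.9 kcal/mol reaction energy in electronic energy between the minima at the two ends of the path at B3LYP-D3(BJ)/def2-SVP in the gas phase. It also carries a 26.4 kcal/mol reaction energy in electronic energy between the minima at the two ends of the path at ωB97M-V/def2-TZVP//B3LYP-D3(BJ)/def2-SVP in the gas phase. The step ends on a 28.3 kcal/mol reaction energy in electronic energy between the separate, relaxed molecules of the two sides at ωB97M-V/def2-TZVP//B3LYP-D3(BJ)/def2-SVP in the gas phase. The blind forecast of 26.0 kcal/mol for the reaction energy in electronic energy between the separate, relaxed molecules of the two sides at ωB97M-V/def2-TZVP//B3LYP-D3(BJ)/def2-SVP in the gas phase was 2.3 kcal/mol too low.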